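`C1CCN(/[C:3](=[CH:6]/[CH:7]=[CH2:2])[CH:5]=[CH2:9])C1`

The bonds that change in this step are C2-C9, C7-C6, C3-C5, C2-C7, C6-C3 and C5-C9, and the reaction that contains them is `C1CCN(/[C:3](=[CH:6]/[CH:7]=[CH2:2])[CH:5]=[CH2:9])C1>>C1CCN([C:3]2=[CH:5][CH2:9][CH2:2][CH:7]=[CH:6]2)C1`. The step drawn here, read from left to right, is a 6 pi electrocyclic ring closure.

What is the reactant? It is `[CH2:2]=[CH:7]/[CH:6]=[C:3](\[CH:5]=[CH2:9])N1CCCC1`, an open chain of six carbons running C9, C5, C3, C6, C7, C2, with double bonds at C5-C9, C6-C3 and C2-C7. As drawn, C5 and C7 stand cis across C6-C3.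

What sits at the reacting atoms? C2 and C9 are the two ends of the chain, each a methylene end with two hydrogens. C5, C6 and C7 each bear one hydrogen. C3 bears no hydrogen; its third partner is the nitrogen of a saturated five-membered ring, joined to the chain through that nitrogen. None of the bonds of that ring changes in the step.

Which bonds change, and how? C2-C9 forms, joining the two ends of the chain, so a ring closes. No bond breaks. C2-C7 drops to a single bond, C6-C3 drops to a single bond, and C5-C9 drops to a single bond. C7-C6 rises to a double bond, and C3-C5 rises to a double bond.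

What is new in the product? It is `[CH:7]1=[CH:6][C:3](N2CCCC2)=[CH:5][CH2:9][CH2:2]1`, a cyclohexadiene whose six-membered ring is made of C3, C5, C9, C2, C7 and C6. C2 and C9 are now its two ring methylene groups, and C3, still bearing the nitrogen, is now a ring carbon.

Geometries from B3LYP-D3(BJ)/def2-SVP; on them electronic energies in the gas phase, barriers from the reactant at its lowest located minimum. From B3LYP-D3(BJ)/def2-SVP to B3LYP-D3(BJ)/def2-TZVP this step's barrier goes from 25.3 kcal/mol to 26.5 kcal/mol: by +1.2 kcal/mol. In its class, 171 steps computed alike, the same change comes to +0.6 kcal/mol in the median and to between +0.1 kcal/mol and +1.0 kcal/mol in eight of ten: this step lies over the upper end of that span. A next step of this class computed alike: its barrier at B3LYP-D3(BJ)/def2-SVP plus the class's median, give or take 0.5 kcal/mol, is what to expect at B3LYP-D3(BJ)/def2-TZVP: it held in eight of ten or more of these steps. For this step the sum is 25.9 kcal/mol and the barrier at B3LYP-D3(BJ)/def2-TZVP 26.5 kcal/mol: 0.6 kcal/mol apart, outside the allowance.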